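Which bonds change, and between which atoms, in the reaction `CC(=O)c1ccc([C:5]([N-:2][N+:9]#[C:4]C)=[O:7])cc1>>CC(=O)c1ccc(-[c:5]2[n:2][n:9][c:4](C)[o:7]2)cc1`? As drawn, from left to right, this step is a ring closure of an N-acyl nitrile imine to a 1,3,4-oxadiazole.

A methyl group sits on C4, and the only other neighbour of C4 is N9, joined to it by a triple bond. N9 carries the formal positive charge and is bonded to C4 and N2. N2 carries the formal negative charge and is bonded to N9 and C5. C5 is a carbonyl carbon: it has a double bond to O7, a single bond to N2 and a single bond to a benzene ring. That benzene ring carries an acetyl group para to C5, and no atom of the acetyl group is labelled. The reactant is one molecule, and its five labelled atoms form an open chain in the sequence O7, C5, N2, N9, C4. O7 and C4 stand at the two ends of this chain, and the benzene ring is the only ring in the reactant.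

One bond forms: C4-O7 joins the two ends of the chain. No bond breaks as drawn. Three bonds change their order in the same step. N2-C5 gains double-bond character. C5-O7 drops to a single bond. C4-N9 drops from the triple bond of the reactant to a bond of the new ring.

The product holds one new ring, a five-membered oxadiazole, beside the benzene ring. In this new ring, O7 is bonded to both C4 and C5, C4 bears the methyl group, and C5 bears the benzene ring with its acetyl group. N2 and N9 carry no formal charge in the product.

In this class one molecule passes through the saddle point; level, geometries and harmonic frequencies: B3LYP-D3(BJ)/def2-SVP; an ideal gas, 298.15 K, 1 atm; barriers count from the reactant at its lowest located minimum. From electronic to Gibbs free energy a barrier adds three changes: zero-point energy, thermal enthalpy, and entropy times minus the temperature. A correction of +0.6 kcal/mol leads from 7.1 kcal/mol in electronic energy to 7.7 kcal/mol in free energy. One molecule keeps its translation and nearly all its rotation: the entropy term alone comes to +1.6 kcal/mol. 97 reactions counted for the class: a median correction of +0.8 kcal/mol, four in five between +0.4 kcal/mol and +1.4 kcal/mol; here it lies inside that range. A margin of 0.6 kcal/mol around the electronic barrier plus 0.8 kcal/mol took in at least four in five of these reactions: keep it for a further reaction. Here: 7.9 kcal/mol by the sum, 7.7 kcal/mol by the calculation: 0.2 kcal/mol apart, inside the margin.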